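Look at the drawing before you think about any energy: `C[N:2]=[N+:9]=[N-:5].Fc1cccc(C[C:3]#[CH:7])c1>>C[n:2]1[n:9][n:5][cH:7][c:3]1Cc1cccc(F)c1`. What sits on the reacting atoms? On the azide `C[N:2]=[N+:9]=[N-:5]` the methyl group is bonded to N2, N9 stands in the middle of the chain of three nitrogens, and N5 at the other end carries no group at all. On the alkyne `Fc1cccc(C[C:3]#[CH:7])c1` the hydrogen is on C7, and C3 carries a methylene group. Keep your eye on that methylene, because everything that varies in this case hangs from it.

Which bonds must form? There are two: N2-C3 closes on one side and N5-C7 closes on the other, in the same step. The reacting atoms N2, N9, N5, C7 and C3 make a ring of five atoms at the transition state. In the product `C[n:2]1[n:9][n:5][cH:7][c:3]1Cc1cccc(F)c1` the methyl group on N2 and the methylene on C3 stand on neighbouring ring atoms, and C7 keeps its hydrogen. All four members go through these same changes, with the same azide and the same labels.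

So what differs? You only have to ask what is bonded to the methylene. In the 3-fluorophenyl member, the one you have just seen, it is a benzene ring with fluorine two positions round from the ring carbon that bears the methylene. The dimethoxymethyl member starts from `[CH:7]#[C:3]CC(OC)OC`, where the methylene is bonded to a carbon that carries two methoxy groups and a hydrogen. The 4-chlorophenyl member starts from `[CH:7]#[C:3]Cc1ccc(Cl)cc1`, with chlorine on the ring carbon opposite the one that bears the methylene. The 2-fluorophenyl member starts from `[CH:7]#[C:3]Cc1ccccc1F`, with fluorine on the ring carbon directly next to the one that bears the methylene. You can sort these into two groups: three members with a halogen on a benzene ring, and one member with two oxygen atoms on an open-chain carbon. In every member the varied group begins two bonds away from C3, and the groups on N2, N5 and C7 stay the same throughout.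

What would that variation do to the barrier, judging from the structures alone? The forecaster reasoned that the methylene would insulate the alkyne from any direct electronic link to the group. It thought that induction, contact with the azide and dispersion would have to carry the differences. The forecaster reasoned that the dimethoxymethyl group would pull density out of the alkyne and hurt bond formation at C3. The oxygen lone pairs should also deepen the starting well, and the forecaster judged that the transition state would gain less from them. The forecaster judged that this member would have the highest barrier of the four. Among the aryl members, the forecaster thought that the place of the halogen would matter through proximity. The fluorine of the 2-fluorophenyl member should organise the azide in the complex and get in the way of the approach to C3. The forecaster expected that this member would stand above the other two aryl members. The fluorine of the 3-fluorophenyl member should act by induction alone and add a small amount to the barrier. The forecaster reasoned that the chlorine of the 4-chlorophenyl member would offer extra dispersion at a small inductive cost, and it judged that this member would have the lowest barrier.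

Now you need energies, and they come with one convention: energies are given in electronic energy at ωB97M-V/def2-TZVP//B3LYP-D3(BJ)/def2-SVP in the gas phase, unless something else is named, and a barrier is counted from the complex of the two partners. How high are the four barriers?

The blind forecast that the barriers would rise in the order the 4-chlorophenyl member, the 3-fluorophenyl member, the 2-fluorophenyl member and the dimethoxymethyl member stays open: the calculation does not settle it: in rising order of the barrier in electronic energy above the complex of the two partners at ωB97M-V/def2-TZVP//B3LYP-D3(BJ)/def2-SVP in the gas phase: the dimethoxymethyl member, 23.3 kcal/mol, and the 3-fluorophenyl member, 23.8 kcal/mol, and the 4-chlorophenyl member, 24.0 kcal/mol, and the 2-fluorophenyl member, 24.1 kcal/mol, about the same. The whole spread comes to a range of 0.8 kcal/mol between the lowest and the highest value of the barrier in electronic energy above the complex of the two partners at ωB97M-V/def2-TZVP//B3LYP-D3(BJ)/def2-SVP in the gas phase in the series.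

Which other quantity can you hold up beside those barriers? Take the reaction energy next, the step from one end of the path to the other. In rising order of the reaction energy in electronic energy between the minima at the two ends of the path at ωB97M-V/def2-TZVP//B3LYP-D3(BJ)/def2-SVP in the gas phase: the dimethoxymethyl member, -71.4 kcal/mol, and the 3-fluorophenyl member, -70.9 kcal/mol, and the 4-chlorophenyl member, -70.8 kcal/mol, and the 2-fluorophenyl member, -70.4 kcal/mol, about the same.

Now go to the saddle point itself and look at the two contacts in the ring of five atoms. What do the distances show? Here N5-C7 at the transition state of the 3-fluorophenyl member, 2.12 Å, is shorter than N2-C3, 2.23 Å. Turn to the open-chain group: N5-C7 at the transition state of the dimethoxymethyl member, 2.12 Å, is shorter than N2-C3, 2.24 Å. Back on the benzene rings, N5-C7 at the transition state of the 2-fluorophenyl member, 2.12 Å, is shorter than N2-C3, 2.23 Å, and N2-C3 at the transition state of the 4-chlorophenyl member, 2.23 Å, is longer than N5-C7, 2.11 Å.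

Distances are one measure of these contacts, and bond orders give you another. Bond orders are Wiberg bond orders in the IAO basis, at B3LYP-D3(BJ)/def2-SVP. How far have the two new bonds come? N2-C3 has covered 21% of the way to its product bond order at the transition state of the 3-fluorophenyl member, and N5-C7 has covered 24% of the way to its product bond order. At the transition state of the 3-fluorophenyl member, N5-C7 and N2-C3 are about equally far along. Now the open-chain group once more: N2-C3 has covered 20% of the way to its product bond order at the transition state of the dimethoxymethyl member, and N5-C7 has covered 24% of the way to its product bond order. Then the chlorine: N2-C3 has covered 21% of the way to its product bond order at the transition state of the 4-chlorophenyl member, and N5-C7 has covered 24% of the way to its product bond order. N5-C7 and N2-C3 are about equally far along at the transition state of the 4-chlorophenyl member. Then the fluorine next to the methylene-bearing carbon: N2-C3 has covered 20% of the way to its product bond order at the transition state of the 2-fluorophenyl member, and N5-C7 has covered 24% of the way to its product bond order. At the transition state of the 2-fluorophenyl member, N5-C7 and N2-C3 are about equally far along.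

Where, then, does the saddle point lie along the path? The transition state is early in all four members.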